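Study notes on one step, mostly for my later self. The forecaster could see the two structures and which bonds change, and it could see no computed number at all.

The step as drawn: `[CH2:2]=[N+:6]=[N-:1].COC(=O)C[C:9]#[CH:8]>>COC(=O)C[C:9]1=[CH:8][CH2:2][N:6]=[N:1]1`. As drawn, from left to right, this step is a 1,3-dipolar cycloaddition of a diazo compound to an alkyne. Partner A is `[CH2:2]=[N+:6]=[N-:1]`, which bears N1, C2 and N6, and partner B is `[CH:8]#[C:9]CC(=O)OC`, which bears C8 and C9.

Reading the structures: partner A is a chain of three heavy atoms. C2 is double-bonded to N6 and N6 is double-bonded to N1, with the formal plus charge on N6 and the formal minus charge on N1. Partner B has a triple bond between C8 and C9. C8 is the terminal carbon and carries a hydrogen. C9 carries a methylene group, and that methylene is attached to the ester group. The bonds to make are C2-C8 and N1-C9, so C2, N6, N1, C9 and C8 close into a five-membered ring. In the product C2-N6 drops to a single bond, C8-C9 is drawn double, and N6-N1 is drawn double on both sides of the arrow.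

The forecaster reasoned that the methylene would keep the ester group away from the triple bond. It thought the ester could then exert only a mild inductive pull and could not lower the empty orbital of the alkyne by conjugation. The forecaster judged partner B an essentially unactivated alkyne and partner A a reactive dipole. From this it guessed one figure for the barrier above the complex of the two partners.

The forecaster reasoned that C2 was the nucleophilic end of the dipole and that C9 was the less accessible alkyne carbon. It expected the C2-C8 distance at the transition state to be the shorter of the two forming bonds. The forecaster reasoned that giving up two pi bonds for two sigma bonds and a ring would release much energy, so the transition state should lie early on the path. It expected both forming bonds to be long there compared with their final values.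

Now the computed path. Along the path the bonds change in one stage. The saddle point has a single imaginary frequency of 470i cm-1. C2-C8 makes up 69% of the stretching of the two forming bonds in the imaginary mode, and N1-C9 makes up 31% of the stretching of the two forming bonds in the imaginary mode.

Concerning the carbon-carbon contact, the optimised structure has a C2-C8 distance of 2.23 Å at the transition state. The forecast of 2.25 Å for C2-C8 turned out 0.02 Å too long, which counts as a hit. On the nitrogen side there is an N1-C9 distance of 2.39 Å. The forecast of 2.50 Å for N1-C9 turned out 0.11 Å too long, which counts as a hit. For reference, the ring at the other end of the path has a C2-C8 distance of 1.49 Å at the product end of the path and an N1-C9 distance of 1.44 Å.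

Turning to energies, here the level is ωB97M-V/def2-TZVP//B3LYP-D3(BJ)/def2-SVP in the gas phase, energies are told in electronic energy and a barrier is measured from the complex of the two partners, save where something else is named. Between the two ends, the calculation gives a -53.9 kcal/mol reaction energy at ωB97M-V/def2-TZVP//B3LYP-D3(BJ)/def2-SVP in the gas phase, in electronic energy, between the minima at the two ends of the path. For the climb to the saddle point, the computed value is a barrier of 20.5 kcal/mol at ωB97M-V/def2-TZVP//B3LYP-D3(BJ)/def2-SVP in the gas phase, in electronic energy, above the complex of the two partners. The blind forecast of 14.0 kcal/mol for the barrier in electronic energy above the complex of the two partners at ωB97M-V/def2-TZVP//B3LYP-D3(BJ)/def2-SVP in the gas phase turned out 6.5 kcal/mol too low.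

Frontier orbitals next. Partner A shows the HOMO of partner A at -6.1 eV at B3LYP-D3(BJ)/def2-SVP and the LUMO of partner A at -1.4 eV at B3LYP-D3(BJ)/def2-SVP. Partner B shows the HOMO of partner B at -7.3 eV at B3LYP-D3(BJ)/def2-SVP and the LUMO of partner B at 0.0 eV at B3LYP-D3(BJ)/def2-SVP. The gap from the HOMO of partner B to the LUMO of partner A at B3LYP-D3(BJ)/def2-SVP, 5.9 eV, is smaller than the gap from the HOMO of partner A to the LUMO of partner B at B3LYP-D3(BJ)/def2-SVP, 6.2 eV.

Then the electron bookkeeping. Here by bond order is meant the Wiberg bond order in the IAO basis, by charge the IAO charge, at B3LYP-D3(BJ)/def2-SVP. At the ends of the dipole, the calculation sets -0.42 e on C2 at the reactant end of the path beside -0.29 e on C2 at the transition state. The nitrogen terminus has -0.16 e on N1 at the reactant end of the path beside -0.11 e on N1 at the transition state. On the alkyne, the terminal carbon has -0.23 e on C8 at the reactant end of the path beside -0.24 e on C8 at the transition state. Its neighbour has -0.02 e on C9 at the reactant end of the path beside -0.06 e on C9 at the transition state. Per molecule, partner A has given up 0.09 e of charge at the transition state, and partner B has taken up 0.09 e of charge at the transition state.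

Last question: how far have the bonds come at the saddle point? The two forming bonds show a bond order of 0.32 for C2-C8 at the transition state and a bond order of 0.23 for N1-C9. The bonds that the partners bring along show a bond order of 1.33 for C2-N6, a bond order of 2.58 for C8-C9 and a bond order of 2.30 for N6-N1. C2-C8 has covered 30% of the way to its product bond order, and N1-C9 has covered 21% of the way to its product bond order. The two forming bonds have made 26% of their change in bond order on average, with a synchronicity of 0.81 at the transition state. The blind forecast that the transition state would be early holds: this is an early transition state.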